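Two bonds have to form in `CC(=O)/[C:4](C)=[S+:3]/[O-:6].c1coc(C[C:5]#[CH:8])n1>>CC(=O)[C@@:4]1(C)[S:3][O:6][C:5](Cc2ncco2)=[CH:8]1`: C4-C8 and O6-C5. C4-S3 drops to a single bond, and C8-C5, drawn triple, ends as a double bond; S3-O6 is drawn single on both sides. As drawn, from left to right, this step is a 1,3-dipolar cycloaddition of a sulfine (a thiocarbonyl oxide) to an alkyne. This sulfine has two forms, and this step starts from the one with the larger group on carbon across from the oxygen; its barrier and reaction energy count from that form alone. Partner A is `CC(=O)/[C:4](C)=[S+:3]/[O-:6]`, which bears S3, C4 and O6, and partner B is `[CH:8]#[C:5]Cc1ncco1`, which bears C5 and C8. On C4 sit a methyl group and an acetyl group; C5 carries a methylene group tied to the oxazole ring, and C8 carries a hydrogen.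

What has to be known about the saddle point? The reacting atoms form a ring of five atoms there, so the opening question is how close its new contacts have come. The optimised structure has 2.16 Å for C4-C8 and 2.19 Å for O6-C5 at the transition state. For comparison, the product has a C4-C8 distance of 1.51 Å at the product end of the path and an O6-C5 distance of 1.36 Å. Distances alone leave open how much bonding exists at the saddle point, and that needs a definition. The bond orders are of Wiberg's kind, in the IAO basis and the charges are IAO charges, at B3LYP-D3(BJ)/def2-SVP. C4-C8 has covered 36% of the way to its product bond order at the transition state, and O6-C5 has covered 26% of the way to its product bond order. On average the two forming bonds stand at 31% of their change in bond order. In the calculation, the transition state is early. What of the bonds already present in the partners? The saddle point shows a bond order of 1.26 for C4-S3 at the transition state, a bond order of 2.46 for C8-C5 and a bond order of 1.16 for S3-O6.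

Which partner gives electrons on the way up? Partner B has given up 0.08 e of charge at the transition state, and partner A has taken up 0.08 e of charge at the transition state. Does any intermediate interrupt the path? In the computed profile, the path runs in one stage.

How high is the climb, and how much does the answer depend on the method? Unless something else is named, barriers are counted from the complex of the two partners and given in electronic energy, in the gas phase, at ωB97M-V/def2-TZVP//B3LYP-D3(BJ)/def2-SVP. Method by method, the barrier in electronic energy above the complex of the two partners in the gas phase, always with the saddle point and the minima on both sides as optimised at B3LYP-D3(BJ)/def2-SVP, comes to 25.2 kcal/mol at B3LYP-D3(BJ)/def2-SVP, 24.2 kcal/mol at B3LYP/6-31G(d), 24.4 kcal/mol at B3LYP-D3(BJ)/6-31G(d), 26.5 kcal/mol at M06-2X/6-31G(d) and 31.3 kcal/mol at ωB97M-V/def2-TZVP. Does a surrounding medium change the height? The barrier, counted from the separated molecules, rises by 3.0 kcal/mol on the way from the gas phase into the SMD (solvation model based on density) continuum model of acetonitrile, at B3LYP-D3(BJ)/def2-SVP, in electronic energy. And where does the step end? The computed path finishes with a reaction energy of -43.8 kcal/mol between the minima at the two ends of the path, in electronic energy at ωB97M-V/def2-TZVP//B3LYP-D3(BJ)/def2-SVP in the gas phase.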